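`N[C:6](=O)[NH:3][CH2:9][O:1]O`

A urea carbonyl on one side of N3 and a methylene carbon with a hydroperoxy group on the other: that is what you can read off this reaction, `N[C:6](=O)[NH:3][CH2:9][O:1]O>>[NH:3]=[CH2:9].N[C:6](=O)[O:1]O`. Steps of two public data sets, computed anew, with the same pattern of forming, breaking and order-changing bonds between the same elements make up its class. What exactly do you see on the left? You see one molecule, `N[C:6](=O)[NH:3][CH2:9][O:1]O`, a urea that carries a hydroperoxymethyl group on one of its two nitrogens. Take the reacting atoms one at a time. C6 is the carbonyl carbon: it bears a doubly bonded oxygen and an amino group, and its third neighbour is N3. N3 bears one hydrogen and stands between C6 and C9. C9 is the methylene carbon, with two hydrogens, joined to N3 and to O1. O1 is the inner oxygen of the hydroperoxy group, and its other neighbour is the oxygen that carries the terminal hydrogen.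

Now, which bonds change? One new bond forms: C6-O1. Two bonds break: N3-C6 and C9-O1. C9-N3 rises to a double bond. Does any hydrogen change its atom? No: every hydrogen stays where it was drawn. What do you get on the right? You get two molecules. One is the imine `[NH:3]=[CH2:9]`, with its new double bond between C9 and N3. The other is `N[C:6](=O)[O:1]O`, in which C6 now bears the hydroperoxy group through O1, in the place that N3 held. And the shape of the crossing? At the saddle point, the reacting atoms C6, N3, C9 and O1 form a ring of four atoms.

On geometries from B3LYP-D3(BJ)/def2-SVP throughout: electronic energies in the gas phase, with barriers from the minimum at the reactant end of the path. Between M06-2X/def2-TZVP and ωB97M-V/def2-TZVP this step's barrier moves by -3.3 kcal/mol: from 73.1 kcal/mol to 69.8 kcal/mol. Among the 143 steps of its class computed alike the median move is -3.2 kcal/mol; between -3.8 kcal/mol and -2.0 kcal/mol lie eight of ten: this step lies inside that span. In eight of ten or more of these steps the class's median, added to the barrier at M06-2X/def2-TZVP, gave the barrier at ωB97M-V/def2-TZVP to within 1.2 kcal/mol: on a next step of the class computed alike allow for that much. This step's own sum, 69.9 kcal/mol, misses its barrier at ωB97M-V/def2-TZVP by 0.1 kcal/mol: within the allowance; with nothing added the two barriers lie 3.3 kcal/mol apart; this step is one of the 143 steps counted.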